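What the drawing gives: `C[Si](C)(C)[C:2]1=[C:6](C)[CH2:8]S[CH2:5]1>>C[Si](C)(C)[c:2]1[c:6](C)[cH:8]s[cH:5]1.[H][H]`. The trimethylsilyl group sits on C2 and the methyl group on C6, the two ends of the ring double bond. C5 is joined to C2, C8 is joined to C6, and the sulfur atom bridges C5 and C8. C5 carries H5, C8 carries H8. As drawn, from left to right, this step is a loss of dihydrogen from a five-membered ring (a 1,4-elimination across the ring). Bonds to watch: H5-C5 and C8-H8 break, H5-H8 forms.

The forecaster reasoned that the silyl group on C2 could stabilise charge developing on C5. C5 should therefore be the more willing site to give up its hydrogen. It expected the H5-C5 bond to change earlier than H5-H8, since the new bond between the hydrogens should get short only once both had detached appreciably. The forecaster reasoned that two strong carbon-hydrogen bonds would have to loosen at the same time. It expected the gain in stabilisation to arrive only as the ring flattened near the end, and the sulfur atom and the substituents should do little to reduce the barrier. It expected both carbon-hydrogen bonds to be stretched at the saddle and the distance between the hydrogens to stay above its final value. It pictured a central transition state and a single smooth stage through one saddle, with no intermediate shoulder.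

Conventions for the path: unless something else is named, barriers are counted from the minimum at the reactant end of the path and given in electronic energy, in the gas phase, at B3LYP-D3(BJ)/def2-SVP. Bond orders are Wiberg bond orders in the IAO basis.

Where does the transition state lie? 36% of the stretch of the path in which the bonds change lies before the transition state. Now H5, H8, C5 and C8 at the saddle: 36% into the stretch of the path in which the bonds change, the electronic energy at B3LYP-D3(BJ)/def2-SVP in the gas phase stands at 58.8 kcal/mol above the minimum at the reactant end of the path; H5-H8 is 1.04 Å long (bond order 0.44), H5-C5 is 1.54 Å long (0.46), C8-H8 is 1.54 Å long (0.45).

How high is the saddle? The calculation gives a barrier that comes to 61.9 kcal/mol above the minimum at the reactant end of the path, in electronic energy at ωB97M-V/def2-TZVP//B3LYP-D3(BJ)/def2-SVP in the gas phase. The path itself has a barrier that comes to 58.8 kcal/mol above the minimum at the reactant end of the path, in electronic energy at B3LYP-D3(BJ)/def2-SVP in the gas phase. The blind forecast of 46.0 kcal/mol for the barrier in electronic energy above the minimum at the reactant end of the path at B3LYP-D3(BJ)/def2-SVP in the gas phase lies 12.8 kcal/mol under the calculated value. On the position of the saddle, the blind forecast that the transition state would be central holds: judged by how far the bond changes have come at the transition state, 49% on average (under 40% early, over 60% late), the transition state is central; the per cent of the stretch says where it lies on the way, which is another measure.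

Do C8-H8 and H5-C5 change together or one after the other? Along the path C8-H8 and H5-C5 change together. The blind forecast that the path would run in one stage holds: along the path the bonds change in one stage. Concerning the sequence, the forecast that H5-C5 would change before H5-H8 along the path has the numbers leaning in its favour: the bond orders at the saddle put H5-C5 ahead, though not by enough on every measure for a firm call.

Next stop, the bonds H5-H8, H5-C5 and C8-H8 once more: 99% into the stretch of the path in which the bonds change, the electronic energy at B3LYP-D3(BJ)/def2-SVP in the gas phase stands at 32.9 kcal/mol above the minimum at the reactant end of the path; H5-H8 is 0.77 Å long (bond order 0.93), H5-C5 is 2.15 Å long (0.04), C8-H8 is 2.15 Å long (0.04). At 99% of that stretch the path is not yet at its end: the energy there lies 20.0 kcal/mol above the minimum at the product end of the path. The step has a reaction energy that comes to 12.9 kcal/mol between the minima at the two ends of the path, in electronic energy at B3LYP-D3(BJ)/def2-SVP in the gas phase.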